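`C=[CH:3]O.N=[C:7](N)[NH2:1]`

Four atoms form the ring at the saddle point of this step, C3, H3, N1 and C7, and you can pick each of them out in the labelled reaction, H3 as the unlabelled hydrogen that starts on C3: `C=[CH:3]O.N=[C:7](N)[NH2:1]>>[H]/N=[C:7](\N)[C:3](=C)O.[NH3:1]`. The steps of one class all share one pattern of changing bonds between the same elements; in this step a carbon-carbon bond forms, a hydrogen-nitrogen bond forms, a carbon-hydrogen bond breaks and a carbon-nitrogen bond breaks; the members are steps that start from two molecules, taken from a public data set and computed anew. For the class it counts which bonds change and which of them share an atom, nothing else in the molecules; no member has more than 10 non-hydrogen atoms.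

What are the two molecules? One is ethenol, `C=[CH:3]O`, a chain of two carbons joined by a double bond. Its C3 carries a hydroxyl group and the hydrogen H3, and the double bond links C3 to a methylene end. The other is guanidine, `N=[C:7](N)[NH2:1]`. Its carbon C7 carries three nitrogens: an imine nitrogen by a double bond and two amino nitrogens by single bonds, and N1 is one of those amino nitrogens.

Which bonds change, then? On the ethenol side, the C3-H3 bond breaks. On the guanidine side, the C7-N1 bond breaks. The N1-H3 bond forms, and N1, with its two hydrogens and now the former H3 as well, is ammonia, `N`. The C7-C3 bond forms between the two carbons.

What is new in the other product, `[H]/N=[C:7](\N)[C:3](=C)O`? It is a single molecule with a carbon-carbon bond between the two fragments: C3 bears C7 where it bore H3, and C7 bears C3 where it bore N1.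

In this class two molecules meet at the saddle point; level, geometries and harmonic frequencies: B3LYP-D3(BJ)/def2-SVP, gas phase; both barriers count from the separated molecules. The zero-point energy is the vibrational energy left at absolute zero; the saddle point's share less the starting point's is added to the electronic barrier. This step's barrier is 68.7 kcal/mol in electronic energy and 67.7 kcal/mol with zero-point energy: a correction of -1.0 kcal/mol. In the 130 steps counted for this class the median correction is -1.6 kcal/mol, four in five from -2.6 kcal/mol to -0.4 kcal/mol; this step's correction lies inside that range. A margin of 1.2 kcal/mol around the electronic barrier less 1.6 kcal/mol took in at least four in five of these steps: keep it for a further step. Checked on this step itself: 67.1 kcal/mol from the rule, 67.7 kcal/mol from the calculation, a distance of 0.6 kcal/mol, inside the margin.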